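`CO[C:8](=[O:3])[CH-:4][N+:2]#[C:5]C(F)(F)F>>CO[c:8]1[o:3][c:5](C(F)(F)F)[n:2][cH:4]1`

`CO[C:8](=[O:3])[CH-:4][N+:2]#[C:5]c1ccc(F)cc1>>CO[c:8]1[o:3][c:5](-c2ccc(F)cc2)[n:2][cH:4]1`

Read from left to right, both reactions drawn here are of one class: each is a ring closure of a C-acyl nitrile ylide to an oxazole.

What stays the same in both reactions is the chain O3, C8, C4, N2, C5. C8 is the carbonyl carbon of a methyl ester, double-bonded to O3 and bearing the methoxy group. C8 is joined to C4, which carries one hydrogen and a formal negative charge. C4 is joined to N2, which carries a formal positive charge and a triple bond to C5. In each reaction one new bond forms, C5-O3, and this closes the ring; as drawn, no bond breaks. Around the new ring the drawn bonds shift: C8-O3 drops to a single bond, C4-C8 rises to a double bond, and the triple bond C5-N2 becomes a double bond. The one group that is changed sits directly on C5, an atom that gains a bond. The trifluoromethyl member has a carbon with three fluorines there; the 4-fluorophenyl member has a benzene ring joined through one ring carbon, with fluorine on the ring carbon opposite. Each product is a five-membered oxazole ring holding one oxygen and one nitrogen. It keeps the methoxy group on one ring carbon, a hydrogen on another, and the changed group on the third.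

For either member a barrier is the height above the reactant at its lowest located minimum; each structure is the one optimised at B3LYP-D3(BJ)/def2-SVP, whatever the level of its energy; the kind of energy and the medium stay the same throughout: electronic energy, in the gas phase; gaps of 1.0 kcal/mol or less are left uncalled.

At B3LYP-D3(BJ)/def2-SVP one finds a barrier of 8.4 kcal/mol for the trifluoromethyl member and of 7.1 kcal/mol for the 4-fluorophenyl member; the gap is 1.3 kcal/mol, and the lower barrier is the 4-fluorophenyl member's.

The trifluoromethyl member's barrier stands at 7.4 kcal/mol and the 4-fluorophenyl member's at 7.2 kcal/mol at ωB97M-V/def2-TZVP; at 0.2 kcal/mol apart the two are too close to call.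

The trifluoromethyl member's barrier moves by -1.0 kcal/mol from B3LYP-D3(BJ)/def2-SVP to ωB97M-V/def2-TZVP, the 4-fluorophenyl member's by +0.1 kcal/mol; taken as the 4-fluorophenyl member's barrier less the trifluoromethyl member's, the gap is -1.3 kcal/mol at B3LYP-D3(BJ)/def2-SVP and -0.2 kcal/mol at ωB97M-V/def2-TZVP, a move of 1.1 kcal/mol.

Taking the counted pairs of the class together, 38 pairs of 39 reactions, a gap moves by 0.7 kcal/mol in the median where a barrier moves by 0.8 kcal/mol (sizes alone), and by 1.1 kcal/mol or less in eight pairs of ten; of the 22 pairs whose gap is called at B3LYP-D3(BJ)/def2-SVP, the order at ωB97M-V/def2-TZVP is the same in 11, the reverse in none and too close to call in 11; this pair is among those counted.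

If a further pair of this class is in question, carry the gap over from B3LYP-D3(BJ)/def2-SVP to ωB97M-V/def2-TZVP unchanged and allow 1.1 kcal/mol, which covers eight cases of ten; a barrier by itself moves by 0.8 kcal/mol in the median, more than a gap (0.7 kcal/mol) but less than twice as far; none of these numbers says how accurate either level is.

This pair's gap moves by 1.1 kcal/mol, within the allowance of 1.1 kcal/mol; and the order that is called at B3LYP-D3(BJ)/def2-SVP cannot be called at ωB97M-V/def2-TZVP.

How often such an estimate holds was counted on some computed cases of the class; for further cases it may hold less often.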